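What could the forecaster see, and what stayed hidden from it? It had the structures, the bonds that change, the level and the medium, and it had no figure from the calculation. The step as drawn is `CC(=O)/[CH:7]=[CH:9]/[CH2:6][Se@:2](C)=[O:8]>>CC(=O)[C@@H:7]([CH:9]=[CH2:6])[O:8][Se:2]C`.

As drawn, from left to right, this step is a [2,3]-sigmatropic rearrangement of an allylic sulfoxide or selenoxide (the Mislow-Evans type).

What can be read off the drawing? On the left, Se2 carries a methyl group, the oxygen O8 and the methylene carbon C6. C6 is joined to C9, C9 is double-bonded to C7, and C7 bears the acetyl group. On the right, O8 stands on C7 and keeps Se2 as its other neighbour, while C9 and C6 make a terminal double bond. So C7-O8 forms and C6-Se2 breaks. C7-C9 drops to a single bond, C9-C6 rises to a double bond, and Se2-O8 drops to a single bond. At the transition state the reacting atoms form a ring of five atoms: Se2, C6, C9, C7 and O8. The path is the s-cis one: the non-reacting carbonyl group on C7 has its oxygen on the same side of its bond to C7 as the double bond C7-C9.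

What can be reasoned from that alone? The forecaster reasoned that electrons would flow around this ring with no intermediate. It reasoned, mistakenly, that the acetyl group would make C7 the electron-poor end of the alkene; in an enone that end is the β carbon, here C9. From that premise the forecaster argued that a negatively polarized oxygen would suit C7, and that the acetyl group should add little to the barrier. The forecaster guessed a figure for the barrier from this. The forecaster judged the step exothermic and concerted, and it guessed a central transition state. The forecaster guessed a length for C6-Se2 and a length for C7-O8 at that point.

Each of these claims now needs its number, and an energy needs its reference. Unless something else is named, barriers are counted from the minimum at the reactant end of the path and given in electronic energy, in the gas phase, at ωB97M-V/def2-TZVP//B3LYP-D3(BJ)/def2-SVP.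

How high is the pass? The calculation gives a 17.3 kcal/mol barrier in electronic energy above the minimum at the reactant end of the path at ωB97M-V/def2-TZVP//B3LYP-D3(BJ)/def2-SVP in the gas phase. The blind forecast of 15.0 kcal/mol for the barrier in electronic energy above the minimum at the reactant end of the path at ωB97M-V/def2-TZVP//B3LYP-D3(BJ)/def2-SVP in the gas phase proved 2.3 kcal/mol too low.

And what separates the two ends of the path? Between them stands a -11.5 kcal/mol reaction energy in electronic energy between the minima at the two ends of the path at ωB97M-V/def2-TZVP//B3LYP-D3(BJ)/def2-SVP in the gas phase.

Next, the geometry, beginning with the bond that breaks. The optimised structures have C6-Se2 at 2.04 Å at the reactant end of the path and C6-Se2 at 2.63 Å at the transition state. The forecast of 2.30 Å for C6-Se2 proved 0.33 Å too short.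

What of the new bond? The computed path has C7-O8 at 1.43 Å at the product end of the path and C7-O8 at 2.12 Å at the transition state. The forecast of 2.05 Å for C7-O8 proved 0.07 Å too short, which counts as a hit.

Lengths alone leave open how far each bond has travelled, and for that one needs bond orders and charges. The charges are IAO charges and the bond orders are of Wiberg's kind, in the IAO basis, at B3LYP-D3(BJ)/def2-SVP.

Around the ring, the saddle point shows a bond order of 1.50 for C9-C6 at the transition state, a bond order of 1.42 for C7-C9 and a bond order of 1.17 for Se2-O8. The bonds drawn as forming and breaking have a bond order of 0.32 for C7-O8 and a bond order of 0.34 for C6-Se2.

What do the two ends of the breaking bond carry? The selenium has 1.09 e on Se2 at the reactant end of the path and 0.74 e on Se2 at the transition state. The methylene carbon has -0.40 e on C6 at the reactant end of the path and -0.27 e on C6 at the transition state.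

How far along the way does this put the bonds? C7-O8 has made 32% of its change in bond order, and C6-Se2 has made 57% of its change in bond order. At the transition state, C7-O8 is less advanced than C6-Se2. The two forming and breaking bonds have made 45% of their change in bond order on average at the transition state. The blind forecast that the transition state would be central holds: the transition state is central.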